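`Fc1ccccc1[C:5]#[N+:4][S-:7].C[C:9]#[C:6]Br>>C[c:9]1[s:7][n:4][c:5](-c2ccccc2F)[c:6]1Br`

`Fc1ccccc1[C:5]#[N+:4][S-:7].C[C:9]#[C:6]CO>>C[c:9]1[s:7][n:4][c:5](-c2ccccc2F)[c:6]1CO`

One class holds both reactions shown: taken from left to right as drawn, either one is a 1,3-dipolar cycloaddition of a nitrile sulfide to an alkyne.

One change separates the two drawings: on C6 the bromo member carries a bromine atom, the hydroxymethyl member a hydroxymethyl group. The rest of the drawing is common to both, so I'll note it once. Left-hand side: two molecules. One is the nitrile sulfide, where C5 bears the fluorophenyl ring and is triple-bonded to N4, and N4 carries S7, with a formal plus on N4 and a formal minus on S7. The other is the alkyne, with a triple bond between C6 and C9, a methyl group on C9 and the varied group on C6. Right-hand side: one molecule, a five-membered ring running C5, N4, S7, C9, C6 and back to C5. New on the right: C5-C6 and S7-C9, two bonds, each joining one starting molecule to the other. What the left-hand side has and the right-hand side has not: the two triple bonds, C5-N4 and C6-C9, both now ring bonds, and the formal charges on N4 and S7. No bond is drawn as broken. Where the group sits: on C6 on both sides, so directly on an atom whose bonds change, at one end of the new C5-C6 bond. In the bromo member the bromine itself is attached to C6. In the hydroxymethyl member the methylene carbon is attached there, with the hydroxyl oxygen one atom away from C6.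

Either member's reaction energy is a difference between the separate, relaxed molecules of the two sides: right-hand side less left-hand side; what is compared throughout is the electronic reaction energy in the gas phase; which member has the lower, that is the more negative, reaction energy is said only for differences above 1.0 kcal/mol; at neither level is a structure relaxed again: reactants and products stand as optimised at B3LYP-D3(BJ)/def2-SVP.

The bromo member has a reaction energy of -81.2 kcal/mol at B3LYP-D3(BJ)/def2-SVP, the hydroxymethyl member one of -80.4 kcal/mol; the two differ by 0.8 kcal/mol: too close to call.

At ωB97M-V/def2-TZVP, -89.9 kcal/mol is computed as the reaction energy of the bromo member, -87.2 kcal/mol as that of the hydroxymethyl member: the bromo member is lower in reaction energy by 2.7 kcal/mol.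

The difference, the hydroxymethyl member's reaction energy less the bromo member's, is itself a reaction energy: that of a formal exchange, the hydroxymethyl member's reaction run forwards and the bromo member's run backwards.

As the level changes, the bromo member's reaction energy shifts by -8.7 kcal/mol, the hydroxymethyl member's by -6.8 kcal/mol; the difference between the two changes by 1.9 kcal/mol, from +0.8 kcal/mol to +2.7 kcal/mol.

From 325 reactions of this class 434 pairs were formed and counted: by size, reaction energies shift by 6.5 kcal/mol in the median and differences change by 0.5 kcal/mol; eight in ten differences change by no more than 1.1 kcal/mol; for the 229 pairs that can be ranked at B3LYP-D3(BJ)/def2-SVP, the ranking at ωB97M-V/def2-TZVP is the same in 199, reversed in 6 and too close to call in 24; the pairs counted for the class include this pair.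

If a pair is a new one of this class, no correction is applied: the difference at B3LYP-D3(BJ)/def2-SVP is taken over at ωB97M-V/def2-TZVP, and eight times out of ten that misses by 1.1 kcal/mol or less; of the 229 ranked pairs the ranking survives in 199; one reaction energy alone shifts by 6.5 kcal/mol in the median, at least double the 0.5 kcal/mol of a difference; the 1.1 kcal/mol reflects how the differences scatter, not how accurate either level is.

The rule, applied to this pair, misses by 1.9 kcal/mol, outside the 1.1 kcal/mol allowed; and a ranking is possible at ωB97M-V/def2-TZVP (the bromo member lower) but not at B3LYP-D3(BJ)/def2-SVP.

How often such an estimate holds was counted on some computed cases of the class; for further cases it may hold less often.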